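The question: in the step `Fc1ccc([C:9]#[N+:8][CH2-:4])cc1.C[C:3]#[C:2]CC#N>>C[C:3]1=[C:2](CC#N)[CH2:4][N:8]=[C:9]1c1ccc(F)cc1`, which bonds have to form, how far have they come at the transition state, and how high is the barrier?

A fluorophenyl ring sits on C9, and C9 is bonded to N8. N8 carries the formal positive charge. On its other side stands C4, a methylene end with the formal negative charge. In the other molecule, a methyl group sits on C3 and a cyanomethyl group sits on C2, and C3 and C2 are joined by a triple bond. Partner A is `[CH2-:4][N+:8]#[C:9]c1ccc(F)cc1`, which bears C4, N8 and C9, and partner B is `C[C:3]#[C:2]CC#N`, which bears C2 and C3. Two bonds form, C9-C3 and C4-C2, so the methylene end meets the carbon with the cyanomethyl group and the carbon with the aryl ring meets the carbon with the methyl group. The product is a five-membered ring, and C3-C2 is drawn there as a double bond, as is C9-N8, which also starts as a triple bond. The step drawn here, read from left to right, is a 1,3-dipolar cycloaddition of a nitrile ylide to an alkyne.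

The forecaster reasoned that the filled orbital of the ylide would be concentrated on C4 (probably a mistake, as in such a nitrile ylide it is usually taken to be larger on C9) and would meet the empty pi orbital of the alkyne. It argued, probably also wrongly, that C4 would be the more nucleophilic end, since C9 was delocalized into the aryl ring; that end is more likely C9. The forecaster judged, probably mistakenly, that the cyanomethyl group would make C2 the slightly more electrophilic alkyne carbon; such a group tends to make the far carbon, C3, the more electrophilic one. Both effects were thought to point the same way, so C4-C2 should be further along than C9-C3 at the transition state. The forecaster expected a clearly unequal pair of lengths there, with C4-C2 the shorter. The forecaster reasoned that bending two substituents on an unactivated alkyne would add to the barrier, but that the reactive ylide would keep it in check.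

How far apart are the reacting ends at the saddle point? The optimised structure has C9-C3 at 2.51 Å and C4-C2 at 2.45 Å at the transition state. The forecast of 2.50 Å for C9-C3 proved 0.01 Å too short, which counts as a hit. For the second bond, the forecast of 2.22 Å for C4-C2 proved 0.23 Å too short.

Charges are IAO charges and bond orders are Wiberg bond orders in the IAO basis, at B3LYP-D3(BJ)/def2-SVP. The same structure carries C9-C3 with a bond order of 0.20 at the transition state and C4-C2 with a bond order of 0.20. C9-C3 stands at 19% of its change in bond order, and C4-C2 stands at 20% of its change in bond order. The pair comes to a synchronicity of 0.97 at the transition state. On the balance between them, the blind forecast that C4-C2 would be further along than C9-C3 at the transition state does not hold: C4-C2 and C9-C3 are about equally far along at the transition state. Within the partners, the calculation has C3-C2 with a bond order of 2.57 at the transition state and C4-N8 with a bond order of 1.48. This is an early transition state, and the path has a single stage.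

Which partner gives electrons? Partner A has given up 0.11 e of charge at the transition state, and partner B has taken up 0.11 e of charge at the transition state.

How high is the climb? Here the level is ωB97M-V/def2-TZVP//B3LYP-D3(BJ)/def2-SVP in the gas phase, energies are told in free energy (low modes after Grimme, 1 M) and a barrier is measured from the complex of the two partners, save where something else is named. The calculation gives a barrier of 17.6 kcal/mol above the complex of the two partners, in free energy (low modes after Grimme, 1 M) at ωB97M-V/def2-TZVP//B3LYP-D3(BJ)/def2-SVP in the gas phase. The blind forecast of 21.0 kcal/mol for the barrier in free energy (low modes after Grimme, 1 M) above the complex of the two partners at ωB97M-V/def2-TZVP//B3LYP-D3(BJ)/def2-SVP in the gas phase proved 3.4 kcal/mol too high.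

What does it cost to bend each partner into shape? The electronic distortion energy of partner A at B3LYP-D3(BJ)/def2-SVP in the gas phase, 9.3 kcal/mol, and that of partner B, 9.3 kcal/mol, are about the same. Against that cost stands the attraction of the two partners: the 9.3 kcal/mol of electronic energy to distort partner A, the 9.3 kcal/mol of electronic energy to distort partner B and the electronic interaction energy of -12.0 kcal/mol between them add up to the barrier of 6.6 kcal/mol in electronic energy above the separated molecules at B3LYP-D3(BJ)/def2-SVP in the gas phase.

Where does the step end? The path closes with a reaction energy that comes to -80.6 kcal/mol between the minima at the two ends of the path, in free energy (low modes after Grimme, 1 M) at ωB97M-V/def2-TZVP//B3LYP-D3(BJ)/def2-SVP in the gas phase.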